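Notes to self on this step, structures first. In `COC[CH2:3][OH:4]`, C3 carries O4, O4 carries H4, and C3 also holds H3, a second hydrogen and a methoxymethyl group. In `COC[N:6]=[CH2:1]`, N6 carries a methoxymethyl group of its own and is double-bonded to C1, a methylene end. On the other side of the arrow, `COC[CH:3]=[O:4]` has C3 double-bonded to O4, and `[CH3:1][NH:6]COC` has the former H4 on N6 and the former H3 on C1, which has become a methyl carbon. The whole step as drawn: `COC[CH2:3][OH:4].COC[N:6]=[CH2:1]>>COC[CH:3]=[O:4].COC[NH:6][CH3:1]`.

The step drawn here, read from left to right, is an uncatalysed transfer of two hydrogens from an alcohol to an imine.

Reading across the arrow, H3 moves from C3 to C1 and H4 moves from O4 to N6. Bond by bond: H3-C1 forms, H4-N6 forms, H3-C3 breaks and O4-H4 breaks. Two bonds form and two break, all four of them to hydrogen. In the drawing, C3-O4 rises to a double bond and C1-N6 drops to a single bond. H3 and H4 sit on neighbouring atoms, C3 and O4, on the left, and they land on neighbouring atoms, C1 and N6, on the right. Both methoxymethyl groups stay as drawn on each side.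

Conventions for everything below: here the level is B3LYP-D3(BJ)/def2-SVP in the gas phase, energies are told in electronic energy and a barrier is measured from the complex of the two partners, save where something else is named. For the bonds, the charges are IAO charges and the bond orders are of Wiberg's kind, in the IAO basis. Now the path itself, with the labels in view. Along the path the bonds change in one stage. Take the four bonds by label, H3-C1, H4-N6, H3-C3 and O4-H4: once 1% of the stretch of the path in which the bonds change lies behind, the electronic energy at B3LYP-D3(BJ)/def2-SVP in the gas phase has come to 9.6 kcal/mol above the complex of the two partners; H3-C1 measures 1.97 Å (bond order 0.05), H4-N6 measures 1.67 Å (0.14), H3-C3 measures 1.11 Å (0.89), O4-H4 measures 0.99 Å (0.74).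

Where does the transition state lie? 44% of the stretch of the path in which the bonds change lies before the transition state. How high does it stand? The computed climb is a barrier of 26.3 kcal/mol in electronic energy above the complex of the two partners at B3LYP-D3(BJ)/def2-SVP in the gas phase. Right beside it stands a barrier of 34.0 kcal/mol in electronic energy above the complex of the two partners at ωB97M-V/def2-TZVP//B3LYP-D3(BJ)/def2-SVP in the gas phase.

How far have the bond changes come at the transition state? Judged by how far the bond changes have come at the transition state, 48% on average (under 40% early, over 60% late), the transition state is central; the per cent of the stretch says where it lies on the way, which is another measure. The same four labels again: once 44% of the stretch of the path in which the bonds change lies behind, the electronic energy at B3LYP-D3(BJ)/def2-SVP in the gas phase has come to 26.3 kcal/mol above the complex of the two partners; H3-C1 measures 1.53 Å (bond order 0.32), H4-N6 measures 1.16 Å (0.58), H3-C3 measures 1.25 Å (0.61), O4-H4 measures 1.35 Å (0.31).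

At 44% of that stretch the path is not yet at its end: the energy there lies 32.1 kcal/mol above the minimum at the product end of the path. The calculation gives a reaction energy of -5.8 kcal/mol in electronic energy between the minima at the two ends of the path at B3LYP-D3(BJ)/def2-SVP in the gas phase.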